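The groups on the reacting atoms can be read straight off the drawing: `CC(C)(C)/[CH:5]=[N+:2](/C)[O-:9].FC[C:3]#[CH:7]>>CC(C)(C)[C@H:5]1[N:2](C)[O:9][CH:7]=[C:3]1CF`. C5 carries a tert-butyl group and one hydrogen, and it is double-bonded to N2, which carries a methyl group and the oxygen O9. N2 is formally positive and O9 formally negative. On the other partner, C3 carries a fluoromethyl group and C7 carries one hydrogen.

The step drawn here, read from left to right, is a 1,3-dipolar cycloaddition of a nitrone to an alkyne.

Two bonds form, C5-C3 and O9-C7. C5-N2 drops to a single bond and C3-C7 drops to a double bond. The product is a five-membered ring of C5, N2, O9, C7 and C3.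

The forecaster reasoned that the tert-butyl group should raise the barrier somewhat. It thought the fluoromethyl group would help a little and would be no strong activator. The forecaster reasoned that the step should be strongly exothermic because two pi bonds would be consumed and only one would remain. It expected the tert-butyl group to reduce that energy release a little.

Unless the sentence names something else, read every energy as electronic energy at ωB97M-V/def2-TZVP on geometries from B3LYP-D3(BJ)/def2-SVP in the gas phase and every barrier as measured from the separated molecules. The climb to the saddle point comes to a 13.3 kcal/mol barrier above the separated molecules, in electronic energy at ωB97M-V/def2-TZVP//B3LYP-D3(BJ)/def2-SVP in the gas phase. The blind forecast of 18.0 kcal/mol for the barrier in electronic energy above the separated molecules at ωB97M-V/def2-TZVP//B3LYP-D3(BJ)/def2-SVP in the gas phase came out 4.7 kcal/mol too high.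

That figure is the bare electronic energy, and other kinds of energy can take its place. Zero-point energy is the vibrational energy a molecule keeps even at absolute zero. Counting it gives a 14.6 kcal/mol barrier above the separated molecules, in electronic energy with zero-point energy at ωB97M-V/def2-TZVP//B3LYP-D3(BJ)/def2-SVP in the gas phase. Enthalpy comes next, with a 14.0 kcal/mol barrier above the separated molecules, in enthalpy at ωB97M-V/def2-TZVP//B3LYP-D3(BJ)/def2-SVP in the gas phase. Free energy then shows a 27.3 kcal/mol barrier above the separated molecules, in free energy (harmonic, 1 atm) at ωB97M-V/def2-TZVP//B3LYP-D3(BJ)/def2-SVP in the gas phase. A separate treatment of the low modes gives a 27.9 kcal/mol barrier above the separated molecules, in free energy (low modes after Grimme, 1 atm) at ωB97M-V/def2-TZVP//B3LYP-D3(BJ)/def2-SVP in the gas phase. A switch of standard state gives a 25.4 kcal/mol barrier above the separated molecules, in free energy (harmonic, 1 M) at ωB97M-V/def2-TZVP//B3LYP-D3(BJ)/def2-SVP in the gas phase. With both changes in place, the figure is a 26.1 kcal/mol barrier above the separated molecules, in free energy (low modes after Grimme, 1 M) at ωB97M-V/def2-TZVP//B3LYP-D3(BJ)/def2-SVP in the gas phase.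

Every count up to here began from the separated molecules. The two partners also form a complex, and counting from it gives a 19.4 kcal/mol barrier above the complex of the two partners, in electronic energy at ωB97M-V/def2-TZVP//B3LYP-D3(BJ)/def2-SVP in the gas phase. The same start with the low modes treated separately gives a 21.7 kcal/mol barrier above the complex of the two partners, in free energy (low modes after Grimme, 1 atm) at ωB97M-V/def2-TZVP//B3LYP-D3(BJ)/def2-SVP in the gas phase. Counted from the complex of the two partners the barrier in electronic energy at B3LYP-D3(BJ)/def2-SVP in the gas phase is 8.7 kcal/mol higher than counted from the separated molecules. One caution: in a basis of this size each partner borrows the other's basis functions once the two are close, which lowers the complex and the transition state by a few kcal/mol against the separated molecules (basis-set superposition).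

The step ends with a -46.5 kcal/mol reaction energy between the minima at the two ends of the path, in electronic energy at ωB97M-V/def2-TZVP//B3LYP-D3(BJ)/def2-SVP in the gas phase. The geometry method gives a -43.9 kcal/mol reaction energy between the minima at the two ends of the path, in electronic energy at B3LYP-D3(BJ)/def2-SVP in the gas phase. The overall change is a -53.1 kcal/mol reaction energy between the separate, relaxed molecules of the two sides, in electronic energy at ωB97M-V/def2-TZVP//B3LYP-D3(BJ)/def2-SVP in the gas phase. The blind forecast of -38.0 kcal/mol for the reaction energy in electronic energy between the separate, relaxed molecules of the two sides at ωB97M-V/def2-TZVP//B3LYP-D3(BJ)/def2-SVP in the gas phase came out 15.1 kcal/mol too high.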